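At the reactant end of the path two separate molecules face each other, and every bond is still the one that is drawn. The first is `CC(=O)[N-:6][N+:2](C)=[CH2:7]`, in which the negatively charged nitrogen N6 carries an acetyl group, the positively charged nitrogen N2 carries a methyl group, and the methylene carbon C7 is drawn with a double bond to N2. The second is `C1CC1[CH:1]=[CH2:8]`, an alkene whose inner carbon C1 bears a cyclopropyl ring and whose outer carbon C8 is an unsubstituted methylene end. The product is `CC(=O)[N:6]1[N:2](C)[CH2:7][CH2:8][C@@H:1]1C1CC1`, a saturated five-membered ring that contains both nitrogens, with the cyclopropyl ring kept intact as a substituent.

Comparison of the two sides of the equation fixes what has to happen. C7-C8 forms, and N6-C1 forms. C7-N2 drops to a single bond, and C8-C1 drops to a single bond. The cyclopropyl-bearing carbon thus ends up next to the acylated nitrogen, and the transition state that the calculation treats is the exo one. Three questions remain that the drawings leave open. How high is the barrier? Where on the path does the transition state lie? And how do the two new bonds stand at given points between the two ends?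

Two conventions are needed for what comes next. On the bonding side, charges are IAO charges and bond orders are Wiberg bond orders in the IAO basis. On the energy side, barriers are counted from the complex of the two partners; unless something else is named they are given in electronic energy, in the gas phase, at B3LYP-D3(BJ)/def2-SVP.

The place to look on the way up is the pair of gaps between the ends of the two molecules, from C7 across to C8 and from N6 across to C1. In the computed path, 25% into the stretch of the path in which the bonds change, the electronic energy at B3LYP-D3(BJ)/def2-SVP in the gas phase stands at 5.3 kcal/mol above the complex of the two partners; C7-C8 is 2.49 Å long (bond order 0.16), N6-C1 is 2.52 Å long (0.12).

The next matter is the position of the top. According to the calculation, the transition state lies at 41% of the stretch of the path in which the bonds change; judged by how far the bond changes have come, the transition state is early. The climb to that point comes out as a 7.3 kcal/mol barrier in electronic energy above the complex of the two partners at B3LYP-D3(BJ)/def2-SVP in the gas phase. A single-point energy on the same geometries yields an 11.6 kcal/mol barrier in electronic energy above the complex of the two partners at ωB97M-V/def2-TZVP//B3LYP-D3(BJ)/def2-SVP in the gas phase.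

How is the change shared out over the path? Here along the path the bonds change in one stage. For the individual bonds, C7-C8 reaches half of its change at 48% of the stretch of the path in which the bonds change, and N6-C1 reaches half of its change at 63% of that stretch.

What remains is the side beyond the top, where the same two contacts are again the thing to inspect, now with the ring of the product as the reference. On that side, 76% into the stretch of the path in which the bonds change, the electronic energy at B3LYP-D3(BJ)/def2-SVP in the gas phase stands at 10.7 kcal/mol below the complex of the two partners; C7-C8 is 1.59 Å long (bond order 0.92), N6-C1 is 2.02 Å long (0.62).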